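In `N#Cc1ccc([C@@H:6]2[CH:1]=[CH:8][CH2:4][S@:7](=O)[O:5]2)cc1>>N#Cc1ccc(/[CH:6]=[CH:1]\[CH:8]=[CH2:4])cc1.O=[S:7]=[O:5]`, the bonds that have to be broken are C4-S7 and C6-O5, and the bonds that have to change order are C4-C8, C1-C6, O5-S7 and C8-C1.

As drawn, from left to right, this step is a retro-hetero-Diels-Alder loss of sulfur dioxide from a sultine to a diene.

What does the reactant look like? The reactant `N#Cc1ccc([C@@H:6]2[CH:1]=[CH:8][CH2:4][S@:7](=O)[O:5]2)cc1` is a six-membered ring. Going round it, C6 is joined to C1, C1 to C8 by the double bond, C8 to C4, C4 to S7, S7 to O5, and O5 back to C6. S7 also carries a doubly bonded oxygen outside the ring.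

How do the two bonds to be broken lie in that ring? Each joins a ring carbon to a ring heteroatom. C4 and C6 stand at the two ends of the four-carbon stretch C6, C1, C8, C4, and S7 and O5 form the link that closes the ring between those ends.

What sits at the reacting atoms? C6 bears one hydrogen and a phenyl ring with a cyano group para to the point of attachment. C1 and C8 bear one hydrogen each, and C4 is a methylene carbon with two hydrogens. C6 and S7 are both drawn as stereocentres.

What is new in the products? C4-C8 rises to a double bond, C1-C6 rises to a double bond, and C8-C1 drops to a single bond, which gives the diene `[CH2:4]=[CH:8]/[CH:1]=[CH:6]\c1ccc(C#N)cc1`. Its C4 is a methylene end, and its C6 bears the aryl group and one hydrogen. The C1-C6 double bond is drawn cis, with the aryl group and C8 on the same side. O5-S7 rises to a double bond, and S7 departs with both its oxygens as sulfur dioxide, `O=S=O`.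

Barriers from the reactant at its lowest located minimum, in electronic energy, in the gas phase, on geometries optimised at B3LYP-D3(BJ)/def2-SVP. The transition state computed for this step is the exo one.

-4.0 kcal/mol: by so much this step's barrier moves from B3LYP-D3(BJ)/def2-SVP, 21.3 kcal/mol, to B3LYP-D3(BJ)/def2-TZVP, 17.3 kcal/mol.

In its class, 82 steps computed alike, the same change comes to -4.6 kcal/mol in the median and to between -5.3 kcal/mol and -3.2 kcal/mol in eight of ten: this step lies inside that span.

For a next step of this class computed alike: add the class's median to the barrier at B3LYP-D3(BJ)/def2-SVP and allow for 1.4 kcal/mol: in eight of ten or more of these steps the sum lay that near the barrier at B3LYP-D3(BJ)/def2-TZVP.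

For this step too the sum came within the allowance: 16.7 kcal/mol, 0.6 kcal/mol from its barrier at B3LYP-D3(BJ)/def2-TZVP; without the median added the miss is 4.0 kcal/mol; this step is one of the 82 steps counted.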